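A: Two bonds change in `Cc1no[cH:6][n:7]1>>Cc1n[o+][c-:6][nH:7]1`. C6-H6 breaks and N7-H6 forms. H6 leaves the ring carbon C6 and ends on the neighbouring ring nitrogen N7.

B: C6 and N7 are bonded to each other in `Cc1no[cH:6][n:7]1`. What does that mean for the saddle point?

A: The reacting atoms there are C6, H6 and N7, and at the saddle point they form a ring of three atoms. The five-membered ring and its methyl group keep every other connection as drawn.

B: And the product?

A: `Cc1n[o+][c-:6][nH:7]1` is drawn with a formal negative charge on C6 and a formal positive charge on the ring oxygen beside it. The reactant is drawn without formal charges.

B: Then two things are open. How high is the climb to that three-atom ring? And how much does the figure move when another functional or basis set is put on the same structures?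

A: A convention comes before any energy: unless something else is named, an energy here is an electronic energy at B3LYP-D3(BJ)/def2-SVP in the gas phase, and a barrier is counted from the minimum at the reactant end of the path. The saddle point and the minima on both sides were optimised there, and every other level is a single point on those structures.

B: Start at the level of the geometries, then.

A: There the calculation gives a 76.9 kcal/mol barrier in electronic energy above the minimum at the reactant end of the path at B3LYP-D3(BJ)/def2-SVP in the gas phase. Across the step it gives a reaction energy of 28.1 kcal/mol in electronic energy between the minima at the two ends of the path at B3LYP-D3(BJ)/def2-SVP in the gas phase.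

B: Next the same functional and basis set, with the dispersion correction taken away.

A: That single point yields a 77.0 kcal/mol barrier in electronic energy above the minimum at the reactant end of the path at B3LYP/def2-SVP//B3LYP-D3(BJ)/def2-SVP in the gas phase. Against the geometry's own level, going from B3LYP-D3(BJ)/def2-SVP to B3LYP/def2-SVP//B3LYP-D3(BJ)/def2-SVP, in electronic energy in the gas phase, moves the barrier, counted from the minimum at the reactant end of the path, by 0.1 kcal/mol, which counts as about the same. The same single points give a reaction energy of 28.5 kcal/mol in electronic energy between the minima at the two ends of the path at B3LYP/def2-SVP//B3LYP-D3(BJ)/def2-SVP in the gas phase.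

B: And the other functional, with its own basis set?

A: For that one the calculation gives a 75.7 kcal/mol barrier in electronic energy above the minimum at the reactant end of the path at ωB97M-V/def2-TZVP//B3LYP-D3(BJ)/def2-SVP in the gas phase, and alongside it a reaction energy of 27.5 kcal/mol in electronic energy between the minima at the two ends of the path at ωB97M-V/def2-TZVP//B3LYP-D3(BJ)/def2-SVP in the gas phase.

B: What is the shift of the barrier?

A: By the calculation, going from B3LYP-D3(BJ)/def2-SVP to ωB97M-V/def2-TZVP//B3LYP-D3(BJ)/def2-SVP, in electronic energy in the gas phase, lowers the barrier, counted from the minimum at the reactant end of the path, by 1.2 kcal/mol.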